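`C[C@@:9]1(C(=O)C(F)(F)F)[CH2:5][C:6](=O)[O:8]1`

Two bonds have to break: C5-C9 and O8-C6. No bond forms between atoms that were apart. C5-C6 rises to a double bond, and C9-O8 rises to a double bond. I check that against the reactant, `C[C@@:9]1(C(=O)C(F)(F)F)[CH2:5][C:6](=O)[O:8]1`. It is a four-membered ring of C9, C5, C6 and O8. C9 carries a methyl group and a trifluoroacetyl group, and C6 carries a carbonyl oxygen. So each of the four ring bonds changes, and the ring falls apart into two molecules. C9 and O8 end up in `CC(=O)C(=O)C(F)(F)F`. C5 and C6 end up in `C=C=O`.

I treat this as one reaction step with one saddle point. That saddle point and the minima on both sides were optimised at B3LYP-D3(BJ)/def2-SVP. Every other level is a single point on those geometries. I have three questions now. How high is the saddle point? What does the separation into both products cost? And what does each further level give for those two quantities?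

I start at the level of the geometries. The level is B3LYP-D3(BJ)/def2-SVP in the gas phase and the energies are given in electronic energy, unless something else is named; a barrier is counted from the reactant at its lowest located minimum. For the ring opening, the calculation gives a barrier in electronic energy above the reactant at its lowest located minimum at B3LYP-D3(BJ)/def2-SVP in the gas phase that comes to 52.2 kcal/mol. For the separation into both products, I note a reaction energy of 31.1 kcal/mol in electronic energy between the separate, relaxed molecules of the two sides at B3LYP-D3(BJ)/def2-SVP in the gas phase.

Now I take one change at a time. I keep the functional and replace the basis set. What is the barrier there? On those geometries, I get a barrier in electronic energy above the reactant at its lowest located minimum at B3LYP-D3(BJ)/def2-TZVP//B3LYP-D3(BJ)/def2-SVP in the gas phase that comes to 49.6 kcal/mol. For the products, I write down a reaction energy of 24.4 kcal/mol in electronic energy between the separate, relaxed molecules of the two sides at B3LYP-D3(BJ)/def2-TZVP//B3LYP-D3(BJ)/def2-SVP in the gas phase. Set against B3LYP-D3(BJ)/def2-SVP, B3LYP-D3(BJ)/def2-TZVP//B3LYP-D3(BJ)/def2-SVP lowers the barrier, counted from the reactant at its lowest located minimum, by 2.6 kcal/mol, both in electronic energy in the gas phase.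

One level is left, with a different functional and a different basis set. I ask the same two questions again. On the same geometries, the calculation brings a barrier in electronic energy above the reactant at its lowest located minimum at M06-2X/6-311+G(d,p)//B3LYP-D3(BJ)/def2-SVP in the gas phase that comes to 57.7 kcal/mol. On the product side, I record a reaction energy of 30.4 kcal/mol in electronic energy between the separate, relaxed molecules of the two sides at M06-2X/6-311+G(d,p)//B3LYP-D3(BJ)/def2-SVP in the gas phase. Set against B3LYP-D3(BJ)/def2-SVP, M06-2X/6-311+G(d,p)//B3LYP-D3(BJ)/def2-SVP raises the barrier, counted from the reactant at its lowest located minimum, by 5.5 kcal/mol, both in electronic energy in the gas phase.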